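`C[c:4]1[n:5][n:10][cH:6][n:11][n:3]1.O=[N+]([O-])/[CH:2]=[CH:7]/C(F)(F)F`

Look for C4-C7 and C6-C2 in `C[c:4]1[n:5][n:10][cH:6][n:11][n:3]1.O=[N+]([O-])/[CH:2]=[CH:7]/C(F)(F)F>>C[C@:4]12[N:5]=[N:10][C@H:6]([N:11]=[N:3]1)[C@H:2]([N+](=O)[O-])[C@H:7]2C(F)(F)F`: these are the two bonds to be made. The step drawn here, read from left to right, is a Diels-Alder reaction of an azine with an alkene. What about breaking? Every other bond that changes stays a bond between the same two atoms.

What are the two molecules? The azine is a tetrazine, a six-membered ring of C4, N5, N10, C6, N11 and N3, with four nitrogens and two carbons. Where do you find the two carbons? Opposite each other in the ring, with the pair N5 and N10 on one side and the pair N3 and N11 on the other. C4 carries a methyl group and C6 a hydrogen. The alkene has two carbons, C2 and C7, joined by a double bond. C2 bears a nitro group and a hydrogen, C7 bears a trifluoromethyl group and a hydrogen, and as drawn the two groups stand trans across the double bond.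

Which end goes where? C7 joins C4, the carbon with the methyl group, and C2 joins C6, the carbon with the hydrogen. What happens inside the azine? C4-N3, C4-N5, N11-C6 and N10-C6 each drop to a single bond, while N3-N11 and N5-N10 each rise to a double bond. In the alkene, C7-C2 drops to a single bond.

The product is bicyclic: C4 and C6 now stand at the bridgeheads, linked by three bridges of two atoms each, N3 and N11, N5 and N10, C2 and C7. Each of the four reacting carbons now has four single bonds, with the methyl group still on C4, the nitro group on C2 and the trifluoromethyl group on C7.

The geometries come from B3LYP-D3(BJ)/def2-SVP; the barriers, electronic energies in the gas phase, count from the separated molecules. This step's barrier reads 19.1 kcal/mol at M06-2X/def2-TZVP and 19.2 kcal/mol at ωB97M-V/def2-TZVP, a move by +0.1 kcal/mol. Eight of ten of the 221 steps of its class computed alike show a move between -0.1 kcal/mol and +0.6 kcal/mol, with a median of +0.3 kcal/mol: this step lies inside that span. A small median move, +0.3 kcal/mol: on a next step of this class computed alike allow for 0.4 kcal/mol around the barrier at M06-2X/def2-TZVP with the median added: so near the sum came to the barrier at ωB97M-V/def2-TZVP in eight of ten or more of these steps. This step's own sum, 19.4 kcal/mol, misses its barrier at ωB97M-V/def2-TZVP by 0.2 kcal/mol: within the allowance.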